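Question: in the step `C[C:2]#[N+:4][CH-:6][C:3](C(F)(F)F)=[CH2:1]>>C[C:2]1=[N:4][CH:6]=[C:3](C(F)(F)F)[CH2:1]1`, which bonds change between which atoms, and what barrier does the calculation find for it?

C2 carries a methyl group and is triple-bonded to N4, which bears the formal positive charge. N4 is singly bonded to C6, a carbon with one hydrogen and the formal negative charge. C6 is joined to C3, which carries the trifluoromethyl group and is double-bonded to C1, the methylene end of the chain.

The step drawn here, read from left to right, is a 1,5-electrocyclisation of a C-vinyl nitrile ylide.

The chain of C2, N4, C6, C3 and C1 has C2 and C1 at its ends, and the new bond C2-C1 forms between them. In the same step, C3-C1 drops to a single bond, C6-C3 rises to a double bond and C2-N4 drops to a double bond. The product `C[C:2]1=[N:4][CH:6]=[C:3](C(F)(F)F)[CH2:1]1` holds a new five-membered ring containing N4, which no longer bears a formal charge, and neither does C6. C1 is now a ring methylene bonded to C2 and C3.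

Both barriers count from the reactant at its lowest located minimum, at B3LYP-D3(BJ)/def2-SVP in the gas phase, with geometries and harmonic frequencies of that level; in this class one molecule passes through the saddle point. Zero-point energy is what a molecule's vibrations keep at absolute zero; a barrier takes in its change from starting point to saddle point. With zero-point energy the barrier of this step reads 13.2 kcal/mol, in electronic energy 13.6 kcal/mol: they differ by the correction, -0.4 kcal/mol. Over 73 counted steps of the class: a median correction of -0.5 kcal/mol, -0.6 kcal/mol to -0.3 kcal/mol for four in five; this step's correction lies inside that range. To estimate a further step of this class, take 0.5 kcal/mol off its electronic barrier and expect to be within 0.2 kcal/mol, as for at least four in five counted steps. The rule's answer for this step is 13.1 kcal/mol, the calculated barrier 13.2 kcal/mol; they part by 0.1 kcal/mol: inside the margin.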